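I start with the ring: at the saddle point of `c1ccc([N-:3][N+:6]#[CH:2])cc1.C1CC1[C:9]#[CH:1]>>c1ccc(-[n:3]2[n:6][cH:2][c:9](C3CC3)[cH:1]2)cc1`, five reacting atoms, N3, N6, C2, C9 and C1, stand in a ring. As drawn, from left to right, this step is a 1,3-dipolar cycloaddition of a nitrile imine to an alkyne. I read the left side now. In the nitrile imine, the phenyl group is bonded to N3. N3 carries the negative formal charge and N6 the positive one. C2-N6 is drawn as a triple bond. In the alkyne, the cyclopropyl group is bonded to C9, and C9-C1 is drawn as a triple bond. On the right side, the phenyl group is still on N3 and the cyclopropyl group is still on C9. Two bonds must form: C2-C9 and N3-C1. I commit to that reading.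

Now the geometries. The saddle point and the minima on both sides were optimised at B3LYP-D3(BJ)/def2-SVP. Every other level is a single point on those geometries. Three questions are open. How high is the barrier at the level of the geometries? What does the reaction energy come to there? How far does each number differ from level to level?

I fix the terms before any energy: the setting, unless another is named: electronic energy, B3LYP-D3(BJ)/def2-SVP, the gas phase, with a barrier measured from the separated molecules. I begin at the geometries' own level, where the step has a 7.0 kcal/mol barrier at B3LYP-D3(BJ)/def2-SVP in the gas phase, in electronic energy, above the separated molecules. For the whole reaction I note a reaction energy of -106.1 kcal/mol at B3LYP-D3(BJ)/def2-SVP in the gas phase, in electronic energy, between the separate, relaxed molecules of the two sides.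

I go through the other levels name by name. I take B3LYP/6-31G(d) next. The step now shows an 11.2 kcal/mol barrier at B3LYP/6-31G(d)//B3LYP-D3(BJ)/def2-SVP in the gas phase, in electronic energy, above the separated molecules. The whole reaction comes to a reaction energy of -101.0 kcal/mol at B3LYP/6-31G(d)//B3LYP-D3(BJ)/def2-SVP in the gas phase, in electronic energy, between the separate, relaxed molecules of the two sides. I write down the shift: set against B3LYP-D3(BJ)/def2-SVP, B3LYP/6-31G(d)//B3LYP-D3(BJ)/def2-SVP raises the barrier, counted from the separated molecules, by 4.2 kcal/mol; both barriers are in electronic energy in the gas phase.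

Two levels share a name, so I take them one basis set after the other. I start with PBE0-D3(BJ)/def2-SVP. Here the step has a 6.6 kcal/mol barrier at PBE0-D3(BJ)/def2-SVP//B3LYP-D3(BJ)/def2-SVP in the gas phase, in electronic energy, above the separated molecules. The whole reaction stands at a reaction energy of -117.0 kcal/mol at PBE0-D3(BJ)/def2-SVP//B3LYP-D3(BJ)/def2-SVP in the gas phase, in electronic energy, between the separate, relaxed molecules of the two sides. The shift comes next: set against B3LYP-D3(BJ)/def2-SVP, PBE0-D3(BJ)/def2-SVP//B3LYP-D3(BJ)/def2-SVP moves the barrier, counted from the separated molecules, by 0.4 kcal/mol: the two values count as about the same; both barriers are in electronic energy in the gas phase.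

Then PBE0-D3(BJ)/def2-TZVP. The step has an 8.1 kcal/mol barrier at PBE0-D3(BJ)/def2-TZVP//B3LYP-D3(BJ)/def2-SVP in the gas phase, in electronic energy, above the separated molecules. For the whole reaction I note a reaction energy of -110.4 kcal/mol at PBE0-D3(BJ)/def2-TZVP//B3LYP-D3(BJ)/def2-SVP in the gas phase, in electronic energy, between the separate, relaxed molecules of the two sides. Again the shift: set against B3LYP-D3(BJ)/def2-SVP, PBE0-D3(BJ)/def2-TZVP//B3LYP-D3(BJ)/def2-SVP raises the barrier, counted from the separated molecules, by 1.1 kcal/mol; both barriers are in electronic energy in the gas phase.

On to ωB97X-D/def2-SVP. What does the step cost here? The answer is a 9.8 kcal/mol barrier at ωB97X-D/def2-SVP//B3LYP-D3(BJ)/def2-SVP in the gas phase, in electronic energy, above the separated molecules. The whole reaction has a reaction energy of -115.2 kcal/mol at ωB97X-D/def2-SVP//B3LYP-D3(BJ)/def2-SVP in the gas phase, in electronic energy, between the separate, relaxed molecules of the two sides. I note the shift: set against B3LYP-D3(BJ)/def2-SVP, ωB97X-D/def2-SVP//B3LYP-D3(BJ)/def2-SVP raises the barrier, counted from the separated molecules, by 2.8 kcal/mol; both barriers are in electronic energy in the gas phase.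

One level remains, M06-2X/def2-TZVP. The step shows a 12.0 kcal/mol barrier at M06-2X/def2-TZVP//B3LYP-D3(BJ)/def2-SVP in the gas phase, in electronic energy, above the separated molecules. The whole reaction comes to a reaction energy of -104.1 kcal/mol at M06-2X/def2-TZVP//B3LYP-D3(BJ)/def2-SVP in the gas phase, in electronic energy, between the separate, relaxed molecules of the two sides. I close the list with its shift: set against B3LYP-D3(BJ)/def2-SVP, M06-2X/def2-TZVP//B3LYP-D3(BJ)/def2-SVP raises the barrier, counted from the separated molecules, by 5.0 kcal/mol; both barriers are in electronic energy in the gas phase.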